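Which bonds have to be made and broken in `[BH3-:1][NH3+:8].CCC/[CH:7]=[N:6]/C>>[BH2:1][NH2:8].CCC[CH2:7][NH:6]C`? The step drawn here, read from left to right, is a transfer of two hydrogens from an amine borane to an imine. The bonds to be made are H8-N6 and H1-C7, and the bonds to be broken are H8-N8 and B1-H1. In the amine borane `[BH3-:1][NH3+:8]`, B1 carries three hydrogens, H1 among them, and a formal negative charge; N8 carries three hydrogens, H8 among them, and a formal positive charge. In the imine `CCC/[CH:7]=[N:6]/C`, C7 bears one hydrogen and a propyl chain, and N6 bears a methyl group. H1 passes from B1 to C7, and H8 passes from N8 to N6. C7-N6 drops to a single bond. The products are `[BH2:1][NH2:8]`, with two hydrogens on each of B1 and N8 and no formal charges, and the amine `CCC[CH2:7][NH:6]C`, where C7 bears two hydrogens and N6 bears the former H8. One level serves throughout, B3LYP-D3(BJ)/def2-SVP, and the energies are electronic; no structure was relaxed in a solvent model: each such model acts on the gas-phase geometries as they are; a barrier is counted from the separated molecules. For this step the calculation gives a barrier of 5.3 kcal/mol in the gas phase and of 14.7 kcal/mol in a conductor-like polarizable continuum model of acetonitrile, a shift of +9.4 kcal/mol with the change of medium. Looking at all 122 counted steps of this class, the shift of the barrier has +9.4 kcal/mol as its median and +6.9 kcal/mol to +11.1 kcal/mol as the span of eight in ten; this step belongs to those counted and lies within that span. If a further step of this class is in question, the estimate of the barrier in the conductor-like model of acetonitrile is the value in the gas phase plus 9.4 kcal/mol; the margin on that is 2.5 kcal/mol, the span's greatest distance from the median; the margin tells how well the one medium's barrier can stand in for the other's, nothing on the continuum model's accuracy. Put to this step, the rule gives 5.3 kcal/mol plus 9.4 kcal/mol, or 14.7 kcal/mol: to the tenth the barrier computed in the conductor-like model of acetonitrile; with nothing added the gap would be 9.4 kcal/mol.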